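`COc1ccc([C:6](=O)[O:2]/[C:1](C)=[N:4]/C)cc1`

N4-C6 forms and O2-C6 breaks in this drawing: `COc1ccc([C:6](=O)[O:2]/[C:1](C)=[N:4]/C)cc1>>COc1ccc([C:6](=O)[N:4](C)[C:1](C)=[O:2])cc1`. As drawn, from left to right, this step is a Mumm rearrangement.

The left side is one molecule, an open-chain isoimide. Its oxygen O2 bridges two carbons: C6, a carbonyl carbon attached to a benzene ring with a methoxy group para to it, and C1, which carries a methyl group and is double-bonded to N4. N4 has a methyl group of its own. The reacting atoms make up a chain, C6, O2, C1, N4, and the two ends of that chain are the atoms of the new bond.

The right side is also one molecule, an imide, with N4 at its centre, bonded to C6, C1 and its methyl group. New on this side is N4-C6, a single bond from the nitrogen to the aroyl carbon. Gone is O2-C6, and O2 is now a carbonyl oxygen on C1 alone. C1-O2 rises to a double bond and C1-N4 drops to a single bond. The carbon-nitrogen double bond of the left side has given way to the carbon-oxygen double bond of an acetyl group on the right. The chain of reacting atoms now runs C6, N4, C1, O2. Neither side carries a formal charge, and both sides hold the same atoms: the two molecules are isomers.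

Both reaction energies are differences between the reactant and the product, each at its lowest located minimum, product side less reactant side; throughout this class one molecule becomes another; energies, geometries and harmonic frequencies alike come from B3LYP-D3(BJ)/def2-SVP, gas phase; free energies are for ideal gases at 298.15 K, each species at 1 atm. The electronic reaction energy of this step, -15.8 kcal/mol, becomes -14.0 kcal/mol in free energy: the correction amounts to +1.8 kcal/mol. By itself the entropy term is +1.2 kcal/mol: no molecule is gained or lost, so little free motion is traded for vibration or back; the remaining +0.6 kcal/mol of the correction comes from zero-point energy and thermal enthalpy. Over all 14,077 computed steps in which one molecule becomes another, whatever their class, none larger than 26 non-hydrogen atoms, around a median of 0.0 kcal/mol, four in five of the corrections lie from -1.7 kcal/mol to +2.8 kcal/mol; without a class to go by, the estimate is the electronic reaction energy itself, give or take 2.8 kcal/mol. +1.7 kcal/mol is the median correction of 147 counted steps of this one class; four in five of them lie from +1.0 kcal/mol to +2.3 kcal/mol; this step's own correction lies inside that range. With the class known, add 1.7 kcal/mol to a further step's electronic reaction energy to get the one in free energy, with a margin of 0.7 kcal/mol (how far that range reaches from its median); a margin here is on the correction alone, not on the reaction energy's own accuracy. Here the rule by the count of molecules leaves -15.8 kcal/mol as it stands, and the calculation gives -14.0 kcal/mol: a gap of 1.8 kcal/mol, inside that rule's margin of 2.8 kcal/mol. With the class known, -15.8 kcal/mol plus 1.7 kcal/mol comes to -14.1 kcal/mol, which leaves 0.1 kcal/mol to the computed -14.0 kcal/mol, inside the class's margin of 0.7 kcal/mol; on this step the class's rule is the closer of the two.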